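`C[C:3](C)=[N:4][N:9](C)[C:7](=O)O`

C3 carries two methyl groups and is joined by a double bond to N4, which makes this end of the molecule the acetone part of a hydrazone. As drawn, N4 has just two neighbours, C3 and N9, plus a lone pair. N9 is the busy nitrogen: it holds N4, a methyl group and C7. C7 is the carbon of a carboxyl group, with one carbonyl oxygen and one hydroxyl group. The reaction as drawn: `C[C:3](C)=[N:4][N:9](C)[C:7](=O)O>>C[C:3](C)=[N+:4]([C:7](=O)O)[N-:9]C`. By its class are meant the steps of two public data sets, computed anew, that share its pattern of bonds formed, broken and changed in order between the same elements.

The reactant is a neutral hydrazone with the carboxyl group on its outer nitrogen, N9, and no formal charge on any atom. The two nitrogens are joined by a single bond, and that link stands on both sides of the arrow. One bond forms and one breaks as drawn: C7-N4 forms, N9-C7 breaks. The carboxyl group passes as one unit from N9 to the neighbouring nitrogen. Its carbonyl oxygen and its hydroxyl group stay on C7, and no hydrogen changes place. C7 therefore has a nitrogen neighbour on both sides of the arrow, but a different nitrogen. The reacting atoms are C7 and the two nitrogens, and the shift takes place across the link between those nitrogens. What is new in the product is the carboxyl group on N4, which now bears three neighbours and a positive formal charge, while N9 keeps its methyl group and bears a negative formal charge. The charges stand on adjacent atoms, and the molecule as a whole stays neutral.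

Electronic energies in the gas phase, barriers from the minimum at the reactant end of the path; both levels on geometries from B3LYP-D3(BJ)/def2-SVP. At M06-2X/def2-TZVP this step's barrier is 55.3 kcal/mol, at ωB97M-V/def2-TZVP 56.4 kcal/mol: a move by +1.1 kcal/mol. In its class, 59 steps computed alike, the same change comes to -0.1 kcal/mol in the median and to between -1.8 kcal/mol and +0.6 kcal/mol in eight of ten: this step lies over the upper end of that span. Between M06-2X/def2-TZVP and ωB97M-V/def2-TZVP the class's median move is small, -0.1 kcal/mol: on a next step of this class computed alike it is the allowance that counts: 1.7 kcal/mol around the barrier at M06-2X/def2-TZVP with the median added, as in eight of ten or more of these steps. For this step the sum is 55.2 kcal/mol and the barrier at ωB97M-V/def2-TZVP 56.4 kcal/mol: 1.2 kcal/mol apart, within the allowance; that allowance is the span's longer side: a step can lie beyond the nearer end of the span and within the allowance; taken as it is, the barrier at M06-2X/def2-TZVP misses that at ωB97M-V/def2-TZVP by 1.1 kcal/mol; this step is one of the 59 steps counted.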